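I look at the drawing first. `C[C@@]12CCC[C@:8](C)([C:3](=O)[N:6]3[CH2:4][CH2:1][O:5][CH2:2][CH2:7]3)[C@H]1CC[C@](O)(CO)[C@H]2CCc1ccoc1` I start at the furan ring, the far end. It hangs by its beta carbon on an ethylene tether. The tether joins a fused pair of carbon rings. The neighbouring ring carbon bears a hydroxyl group and a hydroxymethyl group. I keep walking across the ring fusion, past an angular methyl group, and reach C8. That carbon is quaternary. It holds a methyl group and the carbonyl carbon C3. C3 is an amide carbon, and its partner N6 sits in a morpholine ring. The source of both energies and geometries is OrbMol v2, a neural network potential. I trace that ring: N6, C4, C1, O5, C2, C7, then back to N6. O5 lies across the ring from N6. All the other groups stay where they are, and these atoms do the moving. The step is a morpholine ring leaving its chair. The drawing gives me the bonds and leaves the shape open. What forms does the ring take at the ends of the step? How deep is its pucker at each point? Does the amide stay flat at the top? What does the climb cost? The potential aims to copy ωB97M-V/def2-TZVPD. I take the shapes first. The ring begins as a chair and finishes as a twist-boat. The ring's puckering amplitude is 0.55 Å in the chair, 0.58 Å at the top and 0.73 Å in the twist-boat. At the top the twist about C3-N6 (zero when flat) comes to about 5°. Now I turn to the energies. Energies are gas-phase electronic energy, counted from the starting minimum. The climb costs a barrier of 8.1 kcal/mol. The barrier rests on one starting conformer. Counted from the start, the final form is 3.7 kcal/mol higher. I also write down a return barrier of 4.4 kcal/mol. The step stops short of the inverted chair, which was not calculated.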